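`[CH2:1]=[O+:5][O-:7].Cc1ccc([CH:6]=[CH2:9])cc1>>Cc1ccc([C@@H:6]2[O:7][O:5][CH2:1][CH2:9]2)cc1`

`[CH2:1]=[O+:5][O-:7].C1CC1[CH:6]=[CH2:9]>>C1CC1[C@H:6]1[O:7][O:5][CH2:1][CH2:9]1`

The pair shown is made of two reactions of a single class: from left to right as drawn, a 1,3-dipolar cycloaddition of a carbonyl oxide to an alkene each time.

The single change between the two structures is the group on C6: a 4-methylphenyl ring in the 4-methylphenyl member, a cyclopropyl ring in the cyclopropyl member. The left-hand side of each reaction holds two separate molecules. One is the carbonyl oxide, the same in both members, with C1 double-bonded to O5, a positive charge on O5 and a negative charge on O7. The other is the alkene, with its double bond between C6 and C9. The right-hand side holds one molecule, a five-membered ring with two neighbouring oxygens and no formal charges. Its ring runs C1, C9, C6, O7, O5 and back to C1. In both members two bonds are new on the right-hand side: C1-C9 forms, and O7-C6 forms. C1-O5 drops to a single bond, and C9-C6 drops to a single bond. The changed group stands directly on C6, an atom whose bonds change, on both sides of the arrow: on an alkene carbon at the left, on a ring carbon at the right. The methyl of the 4-methylphenyl member stands across the benzene ring from C6.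

One definition serves both members: right-hand side less left-hand side, taken between the separate, relaxed molecules of the two sides; the reaction energies compared come from the single level B3LYP-D3(BJ)/def2-SVP, for the gas phase; a difference of 1.0 kcal/mol or less is too close to call; above that, the lower reaction energy is the more negative or less positive one; neither kind of energy has structures of its own: structures and harmonic frequencies are those of B3LYP-D3(BJ)/def2-SVP; each free energy is that of ideal gases at 1 atm and 298.15 K; both reactions join two molecules into one; the entropy lost with the free motion of two molecules enters only the free energy, with a plus sign.

Taken in electronic energy, the reaction energy is -65.6 kcal/mol in the 4-methylphenyl member's case and -69.2 kcal/mol in the cyclopropyl member's; the two differ by 3.6 kcal/mol, with the cyclopropyl member the lower.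

In free energy the 4-methylphenyl member shows a reaction energy of -48.1 kcal/mol, the cyclopropyl member one of -50.9 kcal/mol: the cyclopropyl member is lower in reaction energy by 2.8 kcal/mol.

On paper, the cyclopropyl member's reaction forwards and the 4-methylphenyl member's backwards add up to an exchange, whose energy is the cyclopropyl member's reaction energy less the 4-methylphenyl member's.

From electronic energy to free energy, +17.5 kcal/mol is the shift of the 4-methylphenyl member's reaction energy and +18.3 kcal/mol that of the cyclopropyl member's; the difference was -3.6 kcal/mol and becomes -2.8 kcal/mol: a change of 0.8 kcal/mol.

Within the class (196 counted pairs from 175 reactions), 0.4 kcal/mol is the median size of a difference's change, 17.9 kcal/mol that of a reaction energy's shift; in eight pairs out of ten the change is 0.8 kcal/mol or less; of 136 pairs with a lower member in electronic energy, that member is still the lower in free energy in 121, the other one in none, and the call is too close in 15; this pair is part of that count.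

If the pair is a new one of this class, the difference in electronic energy is kept as the estimate in free energy, with 0.8 kcal/mol either way covering eight cases out of ten; of the 136 ranked pairs the ranking survives in 121; single reaction energies are shifted at least twice as much, 17.9 kcal/mol against 0.4 kcal/mol in the median; the accuracy of the harmonic treatment is not what these counts test.

Carried over unchanged, this pair's difference would be off by 0.8 kcal/mol, within the 0.8 kcal/mol allowed; in electronic energy as in free energy, the lower reaction energy belongs to the cyclopropyl member.

How often such an estimate holds was counted on some computed cases of the class; for further cases it may hold less often.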